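The bonds to be made and broken are named by the atom labels of the reaction `[CH3:6][OH:4].CC(C)C/[CH:2]=[N:7]/C>>[CH2:6]=[O:4].CC(C)C[CH2:2][NH:7]C`. The step drawn here, read from left to right, is an uncatalysed transfer of two hydrogens from an alcohol to an imine. The alcohol `[CH3:6][OH:4]` is methanol: C6 is its one carbon, bonded to three hydrogens, H6 among them, and by a single bond to O4, and O4 bears H4 as its one hydrogen. The imine `C/[N:7]=[CH:2]/CC(C)C` has a double bond between C2 and N7. C2 bears one hydrogen and an isobutyl group, joined through that group's methylene carbon, whose neighbouring carbon holds two methyl groups. N7 bears a methyl group and has no hydrogen. Both molecules are neutral, and no atom in them carries a formal charge. Two bonds form and two break, and all four are bonds to hydrogen. H6 is bonded to C6 on the left of the arrow and to C2 on the right: the H6-C6 bond breaks and the new H6-C2 bond forms. H4 is bonded to O4 on the left and to N7 on the right: the O4-H4 bond breaks and the new H4-N7 bond forms. The hydrogen taken from carbon ends on carbon, and the hydrogen taken from oxygen ends on nitrogen. C6-O4 rises to a double bond, and C2-N7 drops to a single bond. Between the heavy atoms of the two molecules no bond forms: H6 and H4 are the only atoms exchanged. The methyl group on N7, the isobutyl group on C2 and the two remaining hydrogens on C6 keep their bonds as drawn. The product `[CH2:6]=[O:4]` is formaldehyde, with C6 bearing two hydrogens and O4 none. The product `C[NH:7][CH2:2]CC(C)C` is a secondary amine, with C2 now a methylene carbon bearing the former H6 and N7 bearing the former H4 beside its methyl group. B3LYP-D3(BJ)/def2-SVP for energies, geometries and harmonic frequencies alike, ideal gases at 298.15 K and 1 atm each; in this class two molecules meet at the saddle point, and barriers count from the separated molecules. The Gibbs free energy of activation is the electronic barrier plus the changes in zero-point energy and thermal enthalpy, plus the entropy term, which is minus the temperature times the change in entropy. A correction of +10.7 kcal/mol leads from 19.4 kcal/mol in electronic energy to 30.1 kcal/mol in free energy. By itself the entropy term is +12.9 kcal/mol: two molecules that moved freely are one unit at the saddle point, and that motion is now vibration. 76 reactions of the class are counted: their median correction is +10.6 kcal/mol, and four of five run from +10.0 kcal/mol to +12.3 kcal/mol; here it lies inside that range. A margin of 1.7 kcal/mol around the electronic barrier plus 10.6 kcal/mol took in at least four in five of these reactions: keep it for a further reaction. Here: 30.0 kcal/mol by the sum, 30.1 kcal/mol by the calculation: 0.1 kcal/mol apart, inside the margin. B3LYP-D3(BJ)/def2-SVP puts this step's electronic barrier too low: on the same geometries ωB97M-V/def2-TZVP gives 30.3 kcal/mol.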